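`C[CH:8]=[N+:3]=[N-:9].c1cc([C:1]#[CH:5])ccn1`

Five atoms make the ring where the bonds change: C8, N3 and N9 on one molecule, C1 and C5 on the other, in `C[CH:8]=[N+:3]=[N-:9].c1cc([C:1]#[CH:5])ccn1>>C[C@@H:8]1[N:3]=[N:9][C:1](c2ccncc2)=[CH:5]1`. The first molecule is diazoethane. C8 carries a methyl group and one hydrogen and is double-bonded to N3, the central nitrogen, which has the positive formal charge; N9, the terminal nitrogen, has the negative one. The second molecule is an ethynylpyridine: a pyridine ring with the triple bond on the carbon para to the ring nitrogen. C1 is the alkyne carbon attached to that ring, and C5 is the terminal alkyne carbon, with one hydrogen. Two bonds form: C8-C5 joins the diazo carbon to the terminal alkyne carbon, and N9-C1 joins the terminal nitrogen to the ring-bearing alkyne carbon. C8-N3 drops to a single bond, and C5-C1 drops to a double bond. New in the product is an uncharged five-membered ring in which C8 is a saturated carbon with four single bonds, and N3 and N9 carry no formal charge.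

This reaction's class has a card (a summary in numbers, counted over reactions of one class), which rests on 48 reactions of our own computing; each is, as drawn, a 1,3-dipolar cycloaddition of a diazo compound to an alkyne; without exception they pair a diazo compound with a terminal alkyne; for each the path counted is the one that bonds the substituted carbon of the alkyne to the nitrogen end of the dipole. Among the card's reactions the group on the diazo carbon and the group on the triple bond change; that is all in which they differ as drawn. At ωB97M-V/def2-TZVP//B3LYP-D3(BJ)/def2-SVP in the gas phase, all energies are electronic; a barrier counts from the separated molecules. The card's median barrier is 15.1 kcal/mol, and eight of ten of its barriers lie between 11.1 kcal/mol and 18.4 kcal/mol. With each member left out in turn, the median of the others misses its barrier by 2.2 kcal/mol on the mean and comes within two kcal/mol for 44% of them. Estimated from the other members alone, this reaction's barrier is 15.2 kcal/mol. For this reaction the calculation gives a barrier of 12.5 kcal/mol. This reaction's barrier falls inside the span of eight of ten of the card's barriers. The estimate came out 2.7 kcal/mol too high, a miss about as large as the card's mean error of 2.2 kcal/mol. At the saddle point, the card has C8-C5 between 2.15 Å and 2.25 Å in eight of ten reactions and estimates 2.21 Å; calculated: 2.17 Å; the card has N9-C1 between 2.30 Å and 2.54 Å in eight of ten reactions and estimates 2.38 Å; calculated: 2.55 Å.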